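In `F[CH2:5][C:6][Cl:1]>>F/[CH:5]=[CH:6]/[Cl:1]` you have one bond to make, H5-C6, and one bond to break, H5-C5. As drawn, from left to right, this step is a 1,2-shift of hydrogen in a singlet carbene.

Let us take the reactant, `F[CH2:5][C:6][Cl:1]`, atom by atom. How many molecules take part? One: there is a single molecule on each side of the arrow, with the same atoms on both sides. What do you see on the left? A chain of two carbons, C5 and C6. C5 carries the fluorine, the hydrogen H5 and a second hydrogen that has no label, and its fourth bond goes to C6, so this carbon has its four bonds. And C6? It carries Cl1 and it is joined to C5, and that is all: two bonds at this carbon, and no hydrogen on it. That is the carbene centre of the drawing.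

Which atom changes its partner? H5 does. It is bound to C5, the carbon next to the carbene centre, on the left of the arrow, and to C6 on the right. The fluorine and the unnamed hydrogen stay on C5 as drawn, and Cl1 stays on C6 as drawn.

What is new in the product, `F/[CH:5]=[CH:6]/[Cl:1]`? C5-C6 rises to a double bond, and C6 now bears the former H5 beside Cl1. As drawn, the fluorine and Cl1 stand trans across that double bond.

Counted from the reactant at its lowest located minimum: electronic energies, gas phase, geometries from B3LYP-D3(BJ)/def2-SVP throughout. +1.1 kcal/mol: by so much this step's barrier moves from B3LYP-D3(BJ)/def2-SVP, 13.1 kcal/mol, to B3LYP-D3(BJ)/def2-TZVP, 14.2 kcal/mol. Over 117 steps of the class, computed alike, that change has a median of +1.0 kcal/mol; its middle eight tenths run from +0.3 kcal/mol to +1.8 kcal/mol: this step lies inside that span. The barrier at B3LYP-D3(BJ)/def2-SVP with the class's median added came within 0.8 kcal/mol of the barrier at B3LYP-D3(BJ)/def2-TZVP in eight of ten or more of these steps: allow for as much on a next step of the class. For this step the sum is 14.1 kcal/mol and the barrier at B3LYP-D3(BJ)/def2-TZVP 14.2 kcal/mol: 0.1 kcal/mol apart, within the allowance; with nothing added the two barriers lie 1.1 kcal/mol apart; this step is one of the 117 steps counted.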